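Look at this step with me: `O=c1o[cH:1][cH:5][cH:7][cH:9]1.CC(=O)/[CH:2]=[CH:4]/N(C)C>>CC(=O)[C@@H:2]1[C@H:1]2OC(=O)[C@H:9]([CH:7]=[CH:5]2)[C@H:4]1N(C)C`. On seeing these structures the forecaster thought that C1 beside the ring oxygen would be the ring position most willing to accept electrons. What about the chain? The forecaster reasoned that the dimethylamino group would push electrons into the double bond and make the acetyl-bearing C2 the nucleophilic end. The forecaster expected C2 to reach toward C1 and the C1-C2 bond to be well advanced at the transition state, since that is where the charge transfer would happen. And C9-C4? It was expected to stay long, because the dimethylamino group should stabilise positive character at C4 and delay the closure. How high should the climb be? The forecaster judged the match between chain and ring to be strong, and it reasoned that this would keep the barrier in check. And the look of the transition state? The forecaster pictured it as early.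

Now to the calculation. The step drawn here, read from left to right, is a Diels-Alder reaction of a 2-pyrone with an alkene. Partner A is `O=c1[cH:9][cH:7][cH:5][cH:1]o1`, which bears C1, C5, C7 and C9, and partner B is `CC(=O)/[CH:2]=[CH:4]/N(C)C`, which bears C2 and C4. Read the drawing once more with me. The ring holds five carbons and one oxygen, with C1 beside the ring oxygen and C9 beside the carbonyl carbon. In the chain, C2 carries the acetyl group and C4 the dimethylamino group. Two bonds form, C1-C2 and C9-C4. As drawn, C4-C2 drops to a single bond and C7-C5 rises to a double bond. One word on terms before you go on: by bond order is meant the Wiberg bond order in the IAO basis, by charge the IAO charge, at B3LYP-D3(BJ)/def2-SVP.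

Start with the bond at C1. The optimised structure has C1-C2 at 1.79 Å at the transition state. The forecast of 2.08 Å for C1-C2 was 0.29 Å too long. What of the second new bond? The same structure has C9-C4 at 2.75 Å. The forecast of 2.78 Å for C9-C4 was 0.03 Å too long, which counts as a hit.

How far have these two bonds come? You can read that from a C1-C2 bond order of 0.67 and a C9-C4 bond order of 0.16. C1-C2 stands at 70% of its change in bond order, while C9-C4 stands at 17% of its change in bond order. On average the two forming bonds stand at 44% of their change in bond order. The blind forecast that the transition state would be early does not hold: this is a central transition state.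

And the sequence along the path? Along the path C1-C2 changes before C9-C4, and the path runs in two stages through a single transition state, with no minimum between them. The structure carries a synchronicity of 0.39 at the transition state. What does the motion across the saddle point look like? The calculation finds a single imaginary frequency of 252i cm-1. Of the stretching of the two forming bonds in the imaginary mode, C1-C2 makes up 70%.

Turn now to the ring of partner A, where you find a C7-C5 bond order of 1.56 at the transition state, a C9-C7 bond order of 1.34 and a C5-C1 bond order of 1.15. The double bond of the chain shows a C4-C2 bond order of 1.17.

Which pair of frontier orbitals sits closer in energy? The gap from the HOMO of partner B to the LUMO of partner A at B3LYP-D3(BJ)/def2-SVP, 3.8 eV, is smaller than the gap from the HOMO of partner A to the LUMO of partner B at B3LYP-D3(BJ)/def2-SVP, 6.2 eV.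

Now for the energies, and first the convention: barriers are counted from the separated molecules; unless something else is named they are given in electronic energy, in the gas phase, at ωB97M-V/def2-TZVP//B3LYP-D3(BJ)/def2-SVP. What does it cost to bend each molecule into shape? Partner A asks for 32.2 kcal/mol of electronic energy to distort partner A into its transition-state shape at B3LYP-D3(BJ)/def2-SVP in the gas phase. Partner B asks for 15.1 kcal/mol of electronic energy to distort partner B into its transition-state shape at B3LYP-D3(BJ)/def2-SVP in the gas phase. Against these costs stands an electronic interaction energy of -35.0 kcal/mol between the two distorted partners at the transition state at B3LYP-D3(BJ)/def2-SVP in the gas phase. The step as a whole comes with a -18.3 kcal/mol reaction energy in electronic energy between the separate, relaxed molecules of the two sides at ωB97M-V/def2-TZVP//B3LYP-D3(BJ)/def2-SVP in the gas phase. And how high is the barrier itself? In the calculation, keeping the structures of the saddle point and of the minima on both sides as B3LYP-D3(BJ)/def2-SVP gave them, the barrier in electronic energy above the separated molecules in the gas phase is 12.4 kcal/mol at B3LYP-D3(BJ)/def2-SVP, 12.2 kcal/mol at M06-2X/6-31G(d), 16.0 kcal/mol at M06-2X/def2-TZVP, 13.4 kcal/mol at PBE0-D3(BJ)/def2-TZVP and 16.0 kcal/mol at ωB97M-V/def2-TZVP. The blind forecast of 14.0 kcal/mol for the barrier in electronic energy above the separated molecules at ωB97M-V/def2-TZVP//B3LYP-D3(BJ)/def2-SVP in the gas phase was 2.0 kcal/mol too low, which counts as a hit.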